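`C[Si:5](C)(C1OCCO1)[CH2:2][C:8]#[N:3]`

Silicon is the centre of interest in this case. As drawn, Si5 bears two methyl groups and a five-membered ring holding two oxygens, joined through the ring carbon that stands between those oxygens. Its fourth neighbour is C2, a methylene carbon, and C2 is bonded to the cyano carbon C8. C8 carries N3 by a triple bond. On the left, N3 is bonded to C8 alone. The reaction as drawn is `C[Si:5](C)(C1OCCO1)[CH2:2][C:8]#[N:3]>>C[Si:5](C)(C1OCCO1)[N:3]=[C:8]=[CH2:2]`.

The step drawn here, read from left to right, is a 1,3 shift of silicon from carbon to nitrogen in alpha-silyl nitriles.

On the right, N3 is bonded to Si5 and C8. Si5-C2 breaks and Si5-N3 forms, C2-C8 rises to a double bond, and C8-N3 is drawn as a double bond. One molecule goes in and an isomer comes out.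

From these structures one would expect silicon to slide across the short cyano unit in a single move. The forecaster pictured one saddle point and no intermediate along the way. The forecaster reasoned that the lone pair on N3 would donate into Si5 while Si5-C2 was still largely intact. The forecaster concluded that Si5-N3 would change before Si5-C2. The forecaster assumed that the product would be somewhat less stable than the nitrile. The forecaster judged that the transition state should be central. The forecaster argued that silicon would have to bridge a nearly linear cyano axis. The forecaster inferred that this bridging would be the main cost in the barrier.

The path itself can now be followed from the reactant end. Bond orders are Wiberg bond orders in the IAO basis and charges are IAO charges. Throughout, unless something else is named, barriers are counted from the minimum at the reactant end of the path and given in electronic energy, in the gas phase, at B3LYP-D3(BJ)/def2-SVP.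

The atoms to watch are Si5, C2 and N3. At 2% of the stretch of the path in which the bonds change, the electronic energy at B3LYP-D3(BJ)/def2-SVP in the gas phase is 21.8 kcal/mol above the minimum at the reactant end of the path, with Si5-N3 at 3.02 Å (bond order 0.03), Si5-C2 at 1.97 Å (0.72).

Where does the transition state lie? The transition state lies at 40% of the stretch of the path in which the bonds change. At the transition state, Si5-C2 is further along than Si5-N3. As for the position of this saddle point, the blind forecast that the transition state would be central holds: judged by how far the bond changes have come at the transition state, 47% on average (under 40% early, over 60% late), the transition state is central; the per cent of the stretch says where it lies on the way, which is another measure.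

At what point does each silicon bond reach the middle of its change? Si5-C2 reaches half of its change at 31% of the stretch of the path in which the bonds change, and Si5-N3 reaches half of its change at 54% of that stretch. Concerning the sequence, the blind forecast that Si5-N3 would change before Si5-C2 along the path is one that the numbers lean against: they put Si5-C2 ahead, though not by enough on every measure for a firm call. The forecast that the path would run in one stage holds: the path runs in one stage.

How high does the path go? The calculation gives a barrier of 50.8 kcal/mol at ωB97M-V/def2-TZVP//B3LYP-D3(BJ)/def2-SVP in the gas phase, in electronic energy, above the minimum at the reactant end of the path. Beside it stands a barrier of 53.2 kcal/mol at B3LYP-D3(BJ)/def2-SVP in the gas phase, in electronic energy, above the minimum at the reactant end of the path. The blind forecast of 33.0 kcal/mol for the barrier in electronic energy above the minimum at the reactant end of the path at B3LYP-D3(BJ)/def2-SVP in the gas phase proved 20.2 kcal/mol too low.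

Si5 is the atom to look at again. At 99% of the stretch of the path in which the bonds change, the electronic energy at B3LYP-D3(BJ)/def2-SVP in the gas phase is 15.3 kcal/mol above the minimum at the reactant end of the path, with Si5-N3 at 1.80 Å (bond order 0.72), Si5-C2 at 3.41 Å (0.03). At 99% of that stretch the path is not yet at its end: the energy there lies 7.1 kcal/mol above the minimum at the product end of the path. The step has an 8.2 kcal/mol reaction energy at B3LYP-D3(BJ)/def2-SVP in the gas phase, in electronic energy, between the minima at the two ends of the path.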